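What does a dioxolanyl group do to the loss of a nitrogen molecule from this ring, compared with a propyl group?

Start with the single change. Both reactants, `Cn1nnc(CC2OCCO2)n1` and `CCCCc1nnn(C)n1`, are five-membered rings of one carbon and four nitrogens, with a methyl group on one nitrogen and a methylene carbon on the ring carbon. That methylene carries the varied group, dioxolanyl or propyl.

Now put labels on the atoms, as in `C[n:2]1[n:8][n:4][c:3](CC2OCCO2)[n:1]1>>C[N-:2][N+:1]#[C:3]CC1OCCO1.[N:8]#[N:4]`. Walk round the ring: C3, N4, N8, N2, N1, and back to C3. N2 carries the methyl group. In this step C3-N4 breaks and N2-N8 breaks. N4 and N8 leave as `N#N`, and C3, N1 and N2 stay behind as an open chain, drawn with a triple bond at C3-N1.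

The varied group is bonded to the methylene, and the methylene is bonded to C3, the ring carbon that loses its bond to N4. The change therefore sits one atom away from a reacting atom, and none of the bonds that change lies inside the varied group.

That leaves three open questions. Does the barrier move, and in which direction? Do the breaking bonds look different at the transition state? Where does each reaction end?

Energies come in here, and a word on them: energies are given in electronic energy at ωB97M-V/def2-TZVP//B3LYP-D3(BJ)/def2-SVP in the gas phase, unless something else is named, and a barrier is counted from the reactant at its lowest located minimum. For the barrier, going from the propyl member to the 1,3-dioxolan-2-yl member lowers the barrier in electronic energy above the reactant at its lowest located minimum at ωB97M-V/def2-TZVP//B3LYP-D3(BJ)/def2-SVP in the gas phase by 1.2 kcal/mol, from 50.9 kcal/mol to 49.7 kcal/mol.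

Turn now to the two transition states, with one convention in hand: bond orders are Wiberg bond orders in the IAO basis, at B3LYP-D3(BJ)/def2-SVP. Begin at C3, the ring carbon that carries the side chain. How long is C3-N4, how far have the two breaking bonds come, and how evenly do they change? The two members are about the same in the C3-N4 distance, the mean share of their change in bond order that the two breaking bonds have made and the synchronicity, all at the transition state.

Then cross the ring to N2-N8, the bond at the nitrogen that carries the methyl group. In the calculation, N2-N8 at the transition state of the 1,3-dioxolan-2-yl member, 2.17 Å, is longer than that bond at the transition state of the propyl member, 2.13 Å.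

Where on the path do these saddle points stand? The transition state is late in both members.

The step ends at the open chains, `C[N-][N+]#CCC1OCCO1` and `CCCCC#[N+][N-]C`, each beside its nitrogen molecule. Between the two sides of the step, the reaction energy in electronic energy between the separate, relaxed molecules of the two sides at ωB97M-V/def2-TZVP//B3LYP-D3(BJ)/def2-SVP in the gas phase for the propyl member, 28.0 kcal/mol, is higher than that for the 1,3-dioxolan-2-yl member, 25.6 kcal/mol.

Finally, put a second pair of barriers beside the first: the barrier in electronic energy above the reactant at its lowest located minimum at B3LYP-D3(BJ)/def2-SVP in the gas phase for the 1,3-dioxolan-2-yl member, 42.7 kcal/mol, is lower than that for the propyl member, 44.0 kcal/mol.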